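How high is the barrier for the one step below?

The reaction as drawn is `c1c(cccc1)/N=N/c1cc2oc(=O)cc(c2c([c:3]1[O-:4])/N=N/c1ccccc1)C.C[CH2:7][Br:9]>>N(=N\c1cc2oc(=O)cc(c2c(/N=N/c2ccccc2)[c:3]1[O:4][CH2:7]C)C)/c1ccccc1.[Br-:9]`.

As drawn, the step is a displacement of halide from an alkyl halide by an aryloxide.

Which bonds have to change? Reading the two sides, O4-C7 forms and C7-Br9 breaks. Call the anion on the left the substrate and its partner the bromoethane.

What sits around the reacting atoms? O4 bears the negative charge of the substrate and stands on the ring carbon C3. Both ring carbons next to C3 carry an azo group with a phenyl ring. O4 has such a group on either side. C7 carries a methyl group, two hydrogens and Br9.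

How long is the carbon-bromine bond on the reactant side, and how far apart do the atoms stand at the transition state? The bromoethane has a C7-Br9 length of 1.98 Å at the reactant end of the path. The calculation places the reacting atoms at 2.01 Å for O4-C7 and 2.52 Å for C7-Br9 at the saddle. The new ether in the product has an O4-C7 distance of 1.47 Å at the product end.

What angle do the three atoms make at C7? The optimised structure shows O4-C7-Br9 at 160° in the transition structure.

How far has each bond changed at that saddle point? GFN2-xTB supplied the Wiberg bond orders and the charges. The two reacting bonds appear as O4-C7 with a bond order of 0.30 at the saddle and C7-Br9 with a bond order of 0.49. C3-O4 is drawn single on both sides. Alongside them stands C3-O4 with a bond order of 1.38.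

Which partner gives electrons, and which takes them up? The substrate has given up charge at the saddle point, and the bromoethane has taken up charge at the saddle point.

What remains is the height of the step, the question asked at the start.

The neural network potential OrbMol v2 supplied structures and energies.

For that height, the measure is gas-phase electronic energy, from the partners' complex, if nothing else is said.

The step comes out with an 18.7 kcal/mol barrier. A single starting conformer underlies the barrier. The potential imitates ωB97M-V/def2-TZVPD.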